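Look at the five-membered ring on the left of this reaction and ask what is attached to it: `CC(=O)OCc1ccc([CH2:1][c:8]2[n:4][o:3][c:6](=O)[o:9]2)cc1>>CC(=O)OCc1ccc([CH2:1][N:4]=[C:8]=[O:9])cc1.O=[C:6]=[O:3]`. The ring is made of C8, N4, O3, C6 and O9. C8 carries the methylene carbon C1, and C1 in turn bears a benzene ring, whose para position holds a second methylene carbon with the ester group on it. C6 has a carbonyl oxygen outside the ring, and its ring neighbours are O3 and O9. N4 is bonded to C8 and to O3, so the nitrogen has a ring oxygen on one side and the carbon bearing C1 on the other.

What must change? On the right, C1 is bonded to N4, not to C8. So C1-N4 forms and C1-C8 breaks. N4-O3 and C6-O9 break too, and the ring is gone. Which atoms keep their partners? O9 stays on C8, and O3 stays on C6. C8-O9 rises to a double bond in the isocyanate, and O3-C6 rises to a double bond in the carbon dioxide. As drawn, from left to right, this step is a loss of carbon dioxide from a dioxazolone to an isocyanate (the Lossen type).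

The saddle point and the minima on both sides were optimised at B3LYP-D3(BJ)/def2-SVP, and every other level you meet here is a single point on those structures. Two questions are open. How high is the barrier to this step? And how far does that number differ from one level to another? What follows is electronic energy at B3LYP-D3(BJ)/def2-SVP in the gas phase wherever nothing else is named, with each barrier counted from the minimum at the reactant end of the path.

Take the shifts now, one level at a time. Start with the basis set held in place: going from B3LYP-D3(BJ)/def2-SVP to B3LYP/def2-SVP//B3LYP-D3(BJ)/def2-SVP, in electronic energy in the gas phase, moves the barrier, counted from the minimum at the reactant end of the path, by 0.4 kcal/mol, which counts as about the same. Now change the basis set: going from B3LYP-D3(BJ)/def2-SVP to B3LYP-D3(BJ)/6-31G(d)//B3LYP-D3(BJ)/def2-SVP, in electronic energy in the gas phase, moves the barrier, counted from the minimum at the reactant end of the path, by 0.4 kcal/mol, which counts as about the same. Change it once again: going from B3LYP-D3(BJ)/def2-SVP to B3LYP-D3(BJ)/def2-TZVP//B3LYP-D3(BJ)/def2-SVP, in electronic energy in the gas phase, lowers the barrier, counted from the minimum at the reactant end of the path, by 3.3 kcal/mol. Then change the functional as well as the basis set: going from B3LYP-D3(BJ)/def2-SVP to ωB97M-V/def2-TZVP//B3LYP-D3(BJ)/def2-SVP, in electronic energy in the gas phase, raises the barrier, counted from the minimum at the reactant end of the path, by 4.5 kcal/mol.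

So what are the barriers themselves? Keeping the structures of the saddle point and of the minima on both sides as B3LYP-D3(BJ)/def2-SVP gave them, the barrier in electronic energy above the minimum at the reactant end of the path in the gas phase is 37.5 kcal/mol at B3LYP-D3(BJ)/def2-SVP, 37.9 kcal/mol at B3LYP/def2-SVP, 37.1 kcal/mol at B3LYP-D3(BJ)/6-31G(d), 34.1 kcal/mol at B3LYP-D3(BJ)/def2-TZVP and 42.0 kcal/mol at ωB97M-V/def2-TZVP.

What about the two ends of the path? For the geometry's own level, the calculation gives a reaction energy in electronic energy between the minima at the two ends of the path at B3LYP-D3(BJ)/def2-SVP in the gas phase that comes to -46.8 kcal/mol. Beside it stands a reaction energy in electronic energy between the minima at the two ends of the path at B3LYP/def2-SVP//B3LYP-D3(BJ)/def2-SVP in the gas phase that comes to -43.5 kcal/mol. Then comes a reaction energy in electronic energy between the minima at the two ends of the path at B3LYP-D3(BJ)/6-31G(d)//B3LYP-D3(BJ)/def2-SVP in the gas phase that comes to -42.2 kcal/mol, and next to it stands a reaction energy in electronic energy between the minima at the two ends of the path at B3LYP-D3(BJ)/def2-TZVP//B3LYP-D3(BJ)/def2-SVP in the gas phase that comes to -47.9 kcal/mol. The list closes with a reaction energy in electronic energy between the minima at the two ends of the path at ωB97M-V/def2-TZVP//B3LYP-D3(BJ)/def2-SVP in the gas phase that comes to -40.8 kcal/mol.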